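`C[C:9]1=[C:8](c2ccc(Cl)cc2)[N:7](C)[C:1](=[O:3])[C:6]1=O`

Take N7-C1, C1-C6, N7-C8, C1-O3, C6-C9 and C9-C8: which of them have to be broken, and which have to change their order? Read the answer off the reaction as drawn: `C[C:9]1=[C:8](c2ccc(Cl)cc2)[N:7](C)[C:1](=[O:3])[C:6]1=O>>C[C:9](/[C:8](c1ccc(Cl)cc1)=[N:7]/C)=[C:6]=O.[C-:1]#[O+:3]`. As drawn, from left to right, this step is a loss of carbon monoxide from a pyrrole-2,3-dione to an imidoylketene.

What is the reactant? It is a five-membered ring of N7, C1, C6, C9 and C8. C1 and C6 are neighbouring carbonyl carbons: C1 carries O3, and C6 carries an unlabelled oxygen. C1 is also bonded to N7, so that ring position is an amide carbonyl. N7 carries a methyl group. C8 carries a para-chlorophenyl group, C9 carries a methyl group, and C8 and C9 are joined by the ring's one carbon-carbon double bond.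

What has to break? Two bonds, both at C1: N7-C1 breaks, and C1-C6 breaks. C1 then has O3 as its one remaining partner. Does any bond form between atoms that are apart in the reactant? None does, and the other changes all lie in bonds that stay.

What happens to those? C1-O3 rises to a triple bond, and C1 and O3 depart as carbon monoxide. N7-C8 rises to a double bond, and in the open chain N7 bears its methyl group and C8 its para-chlorophenyl group. C9-C8 drops to a single bond. C6-C9 rises to a double bond, and C6 now stands between C9 and its oxygen in a ketene unit, with C9 bearing its methyl group and C8.

Gas phase, electronic energies, barriers from the reactant at its lowest located minimum; the geometries come from B3LYP-D3(BJ)/def2-SVP. The barrier of this step: 51.2 kcal/mol at B3LYP/def2-SVP; 50.5 kcal/mol at B3LYP-D3(BJ)/def2-SVP; the move, -0.7 kcal/mol. For that change the class's median is -0.6 kcal/mol over 125 steps computed alike; eight of ten lie between -1.1 kcal/mol and -0.2 kcal/mol; this step lies inside that span. The barrier at B3LYP/def2-SVP with the class's median added came within 0.5 kcal/mol of the barrier at B3LYP-D3(BJ)/def2-SVP in eight of ten or more of these steps: allow for as much on a next step of the class. For this step too the sum came within the allowance: 50.6 kcal/mol, 0.1 kcal/mol from its barrier at B3LYP-D3(BJ)/def2-SVP; taken as it is, the barrier at B3LYP/def2-SVP misses that at B3LYP-D3(BJ)/def2-SVP by 0.7 kcal/mol; this step is one of the 125 steps counted.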